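The bonds of the step `CC(=O)/[CH:6]=[N+:8](/C)[O-:1].CC/[CH:2]=[CH:3]/C=O>>CC[C@@H:2]1[C@H:6](C(C)=O)[N:8](C)[O:1][C@H:3]1C=O` change within one ring: at the saddle point, the reacting atoms form a ring of five atoms, O1, N8, C6, C2 and C3. The step drawn here, read from left to right, is a 1,3-dipolar cycloaddition of a nitrone to an alkene.

On the left, C6 carries an acetyl group and is doubly bonded to N8. N8 carries a methyl group and a formal positive charge, and O1, bonded to N8, carries a formal negative charge. In the other reactant, C2 carries an ethyl group, C3 carries a formyl group, and a double bond joins the two carbons. Two bonds form: C6-C2 and O1-C3. C6-N8 drops to a single bond, and C2-C3 drops to a single bond. The product `CC[C@H:2]1[C@H:3](C=O)[O:1][N:8](C)[C@H:6]1C(C)=O` carries no formal charges, and its ring runs through C2, C6, N8, O1 and C3 and closes back on C2. In the drawing, C2, C3 and C6 are all stereocentres. The transition state is endo, with the formyl group as the reference group.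

The saddle point and the minima on both sides were optimised at B3LYP-D3(BJ)/def2-SVP. The levels M06-2X/6-311+G(d,p) and M06-2X/def2-TZVP enter as single points on those geometries. What does each of these two levels do to the barrier? How high is the barrier at each of the three levels? And what reaction energy does each level give? What follows is electronic energy at B3LYP-D3(BJ)/def2-SVP in the gas phase, with each barrier counted from the separated molecules, wherever nothing else is named.

Among the single points, set against B3LYP-D3(BJ)/def2-SVP, M06-2X/6-311+G(d,p)//B3LYP-D3(BJ)/def2-SVP raises the barrier, counted from the separated molecules, by 4.4 kcal/mol; both barriers are in electronic energy in the gas phase. For the remaining level, set against B3LYP-D3(BJ)/def2-SVP, M06-2X/def2-TZVP//B3LYP-D3(BJ)/def2-SVP raises the barrier, counted from the separated molecules, by 7.3 kcal/mol; both barriers are in electronic energy in the gas phase. As for the height of the saddle point itself, the barrier in electronic energy above the separated molecules in the gas phase, always with the saddle point and the minima on both sides as optimised at B3LYP-D3(BJ)/def2-SVP, comes to 6.4 kcal/mol at B3LYP-D3(BJ)/def2-SVP, 10.8 kcal/mol at M06-2X/6-311+G(d,p) and 13.7 kcal/mol at M06-2X/def2-TZVP.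

The two sides of the step also stand apart in energy, and each level has its own figure for that gap. The geometry's own level yields a reaction energy that comes to -21.1 kcal/mol in electronic energy between the separate, relaxed molecules of the two sides at B3LYP-D3(BJ)/def2-SVP in the gas phase. Beside it stands a reaction energy that comes to -27.8 kcal/mol in electronic energy between the separate, relaxed molecules of the two sides at M06-2X/6-311+G(d,p)//B3LYP-D3(BJ)/def2-SVP in the gas phase. The remaining level yields a reaction energy that comes to -25.2 kcal/mol in electronic energy between the separate, relaxed molecules of the two sides at M06-2X/def2-TZVP//B3LYP-D3(BJ)/def2-SVP in the gas phase.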